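`CCC[CH2:6][OH:4].Brc1ccc([N:3]=[CH2:2])cc1`

Start with what sits on the reacting atoms. The alcohol carbon C6 of butanol carries a propyl chain, the hydroxyl group O4-H4 and the hydrogen H6. The imine has a bare methylene end at C2, double-bonded to N3, and N3 carries a para-bromophenyl ring.

The reaction as drawn is `CCC[CH2:6][OH:4].Brc1ccc([N:3]=[CH2:2])cc1>>CCC[CH:6]=[O:4].Brc1ccc([NH:3][CH3:2])cc1`.

As drawn, from left to right, this step is an uncatalysed transfer of two hydrogens from an alcohol to an imine.

On paper, H6-C6 breaks and H6-C2 forms, while O4-H4 breaks and H4-N3 forms. C6-O4 rises to a double bond and C2-N3 drops to a single bond.

The forecaster weighed the bonds. It reasoned that the new carbonyl double bond should be somewhat stronger than the lost imine double bond. It mistakenly took the new bond H4-N3 to be about as strong as the lost bond O4-H4, though an aniline N-H bond is clearly weaker than an alcohol O-H bond, and it thought the new bond H6-C2 should be a little stronger than the lost bond H6-C6, though that new bond is probably no stronger. The forecaster reasoned that the lone pair on N3 in the product would spread into the bromophenyl ring and make up for the imine's lost conjugation with that ring. It expected the step to release energy overall.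

The climb was a separate question. The forecaster reasoned that the move of H6 should be costly with no acid or metal to polarise the imine. It pictured H6 bridging the two carbons at long distances. It thought the bromophenyl group should help the move of H6 a little and should hinder the uptake of H4 at N3.

So how high is the climb? Energies are given in electronic energy at ωB97M-V/def2-TZVP//B3LYP-D3(BJ)/def2-SVP in the gas phase and a barrier is counted from the separated molecules, unless something else is named.

For this step the calculation finds a barrier that comes to 25.5 kcal/mol above the separated molecules, in electronic energy at ωB97M-V/def2-TZVP//B3LYP-D3(BJ)/def2-SVP in the gas phase.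

The blind forecast of 35.0 kcal/mol for the barrier in electronic energy above the separated molecules at ωB97M-V/def2-TZVP//B3LYP-D3(BJ)/def2-SVP in the gas phase lies 9.5 kcal/mol over the calculated value.

Now keep the structures and change the method. One set of structures, the saddle point and the minima on both sides as optimised at B3LYP-D3(BJ)/def2-SVP, gives a barrier in electronic energy above the separated molecules in the gas phase of 14.5 kcal/mol at B3LYP-D3(BJ)/def2-SVP, 24.4 kcal/mol at B3LYP/6-31G(d), 22.7 kcal/mol at M06-2X/6-31G(d), 17.2 kcal/mol at PBE0-D3(BJ)/def2-TZVP and 25.5 kcal/mol at ωB97M-V/def2-TZVP.

Each method can then be held against the one that made the geometries. Going from B3LYP-D3(BJ)/def2-SVP to B3LYP/6-31G(d)//B3LYP-D3(BJ)/def2-SVP, in electronic energy in the gas phase, raises the barrier, counted from the separated molecules, by 9.9 kcal/mol. Likewise, going from B3LYP-D3(BJ)/def2-SVP to M06-2X/6-31G(d)//B3LYP-D3(BJ)/def2-SVP, in electronic energy in the gas phase, raises the barrier, counted from the separated molecules, by 8.2 kcal/mol. In the third comparison, going from B3LYP-D3(BJ)/def2-SVP to PBE0-D3(BJ)/def2-TZVP//B3LYP-D3(BJ)/def2-SVP, in electronic energy in the gas phase, raises the barrier, counted from the separated molecules, by 2.7 kcal/mol.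

Last comes a continuum around the molecules. Going from the gas phase to a conductor-like polarizable continuum model of acetonitrile at B3LYP-D3(BJ)/def2-SVP, in electronic energy, raises the barrier, counted from the separated molecules, by 1.7 kcal/mol. A second continuum treatment comes next, and going from the gas phase to the SMD (solvation model based on density) continuum model of acetonitrile at B3LYP-D3(BJ)/def2-SVP, in electronic energy, raises the barrier, counted from the separated molecules, by 1.1 kcal/mol. Then going from the gas phase to the SMD (solvation model based on density) continuum model of toluene at B3LYP-D3(BJ)/def2-SVP, in electronic energy, moves the barrier, counted from the separated molecules, by 0.8 kcal/mol: the two values count as about the same.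

That leaves the question of where the step ends up.

The step shows a reaction energy of -12.8 kcal/mol between the minima at the two ends of the path, in electronic energy at ωB97M-V/def2-TZVP//B3LYP-D3(BJ)/def2-SVP in the gas phase.

The same step shows a reaction energy of -13.5 kcal/mol between the minima at the two ends of the path, in electronic energy at B3LYP-D3(BJ)/def2-SVP in the gas phase.

It also has a reaction energy of -12.6 kcal/mol between the separate, relaxed molecules of the two sides, in electronic energy at ωB97M-V/def2-TZVP//B3LYP-D3(BJ)/def2-SVP in the gas phase.

The blind forecast of -10.0 kcal/mol for the reaction energy in electronic energy between the separate, relaxed molecules of the two sides at ωB97M-V/def2-TZVP//B3LYP-D3(BJ)/def2-SVP in the gas phase lies 2.6 kcal/mol over the calculated value.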